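We begin at the reactant end of the path, where every bond is as drawn in the two molecules. On the board we write the whole step: `C=C[N:9]=[N+:1]=[N-:3].CCCC[C:4]#[CH:7]>>C=C[n:9]1[n:1][n:3][c:4](CCCC)[cH:7]1`. As drawn, from left to right, this step is a 1,3-dipolar cycloaddition of an azide to an alkyne.

Let us read the left side atom by atom. The azide is `C=C[N:9]=[N+:1]=[N-:3]`. Its chain of three nitrogens runs N9, N1, N3. N9 carries the vinyl group, N1 in the middle bears the formal plus charge, and N3 at the end bears the formal minus charge. Its partner is `CCCC[C:4]#[CH:7]`. A triple bond joins C4 and C7; C4 carries the butyl chain and C7 carries the hydrogen.

Now the right side, `C=C[n:9]1[n:1][n:3][c:4](CCCC)[cH:7]1`, which holds a five-membered ring. Going round it from N9 we meet N1, N3, C4 and C7, and then N9 again. The vinyl group stays on N9, the butyl chain on C4 and the hydrogen on C7. The formal charges of the left side are gone as drawn. Two bonds form: N9-C7 and N3-C4.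

Before we put any figure on the board, we fix our terms. The setting, unless another is named: electronic energy, B3LYP-D3(BJ)/def2-SVP, the gas phase, with a barrier measured from the complex of the two partners. Charges are IAO charges and bond orders are Wiberg bond orders in the IAO basis.

Where do N9-C7 and N3-C4 stand on the climb? The point at 26% of the stretch of the path in which the bonds change has an electronic energy at B3LYP-D3(BJ)/def2-SVP in the gas phase of 19.5 kcal/mol above the complex of the two partners, with 2.27 Å for N9-C7 (bond order 0.21), 2.23 Å for N3-C4 (0.23).

We move on towards the summit of the path. Where does the transition state lie? 32% of the stretch of the path in which the bonds change lies before the transition state. How high is the summit? The calculation puts it at a barrier of 19.9 kcal/mol above the complex of the two partners, in electronic energy at B3LYP-D3(BJ)/def2-SVP in the gas phase. Beside it stands a barrier of 24.7 kcal/mol above the complex of the two partners, in electronic energy at ωB97M-V/def2-TZVP//B3LYP-D3(BJ)/def2-SVP in the gas phase. How far have the two forming bonds come at that summit? The two forming bonds have made 22% of their change in bond order at the transition state, on average: by that measure (under 40% early, over 60% late) it is early; where it lies on the way, in per cent of the stretch, is another measure. Along the path the bonds change in one stage.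

We go on over the summit. The atoms to watch are again N9, C7, N3 and C4. The point at 51% of the stretch of the path in which the bonds change has an electronic energy at B3LYP-D3(BJ)/def2-SVP in the gas phase of 14.3 kcal/mol above the complex of the two partners, with 2.03 Å for N9-C7 (bond order 0.52), 1.89 Å for N3-C4 (0.60). At 51% of that stretch the path is not yet at its end: the energy there lies 80.2 kcal/mol above the minimum at the product end of the path. The calculation finds a reaction energy of -65.9 kcal/mol between the minima at the two ends of the path, in electronic energy at B3LYP-D3(BJ)/def2-SVP in the gas phase.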